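`C[C:1](=O)[C@:4]1(C)[CH:8]=[CH:5][C:2](c2ncco2)=[CH:9]1`

Start with the drawing. The carbon ring of the reactant has five atoms. C4 carries no hydrogen: it holds a methyl group and an acetyl group, and C1 is the carbonyl carbon of that acetyl group. The neighbours of C4 in the ring are C8 and C9, each with one hydrogen. C8 is double-bonded to C5, and C9 is double-bonded to C2. C2 carries the oxazole ring, so C9 stands right next to that group, while C5 lies between it and C8.

The reaction as drawn is `C[C:1](=O)[C@:4]1(C)[CH:8]=[CH:5][C:2](c2ncco2)=[CH:9]1>>C[C:1](=O)[C@H:8]1[C:4](C)=[CH:9][C:2](c2ncco2)=[CH:5]1`. As drawn, from left to right, this step is a [1,5]-sigmatropic shift of an acyl group around a cyclopentadiene ring. When bonds are graded below, the bond orders are of Wiberg's kind, in the IAO basis.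

Read off the two sides, the acetyl group moves from C4 to C8: C1-C8 forms and C1-C4 breaks. The methyl group stays on C4, and the oxazole ring stays on C2. Around the ring, C4-C9 rises to a double bond, C5-C2 rises to a double bond, C8-C5 drops to a single bond and C2-C9 drops to a single bond. C8 holds the acetyl group in the product and keeps its hydrogen, and the stereocentre of the drawing passes from C4 to C8.

Two plain things are open: how high the crossing is, and where its top lies. From here on, what follows is electronic energy at B3LYP-D3(BJ)/def2-SVP in the gas phase, with each barrier counted from the minimum at the reactant end of the path, wherever nothing else is named. The path has a single stage.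

Where on the path does the transition state lie? 51% of the stretch of the path in which the bonds change lies before the transition state. The atoms to look at are C1 and its two partners, C4 and C8: the point at 50% of the stretch of the path in which the bonds change has an electronic energy at B3LYP-D3(BJ)/def2-SVP in the gas phase of 19.0 kcal/mol above the minimum at the reactant end of the path, with 1.95 Å for C1-C8 (bond order 0.38), 1.94 Å for C1-C4 (0.42).

How high does the acetyl group have to climb to make this crossing? The calculation gives a barrier of 19.0 kcal/mol at B3LYP-D3(BJ)/def2-SVP in the gas phase, in electronic energy, above the minimum at the reactant end of the path. Beside it stands a barrier of 21.8 kcal/mol at ωB97M-V/def2-TZVP//B3LYP-D3(BJ)/def2-SVP in the gas phase, in electronic energy, above the minimum at the reactant end of the path.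

How far along is the transition state in bond order? At the transition state the two forming and breaking bonds stand, on average, at 49% of their change in bond order; under 40% counts as early and over 60% as late, so it is central; the per cent of the stretch measures something else, the place on the way.

Turn once more to C1, with C4 and C8 beside it: the point at 99% of the stretch of the path in which the bonds change has an electronic energy at B3LYP-D3(BJ)/def2-SVP in the gas phase of 3.2 kcal/mol above the minimum at the reactant end of the path, with 1.58 Å for C1-C8 (bond order 0.87), 2.29 Å for C1-C4 (0.07). The point at 99% of that stretch is not the path's end: its energy stands 5.4 kcal/mol above the minimum at the product end of the path. The step has a -2.2 kcal/mol reaction energy at B3LYP-D3(BJ)/def2-SVP in the gas phase, in electronic energy, between the minima at the two ends of the path.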